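`C/[N+:1]([CH2-:7])=[CH:5]/[C:6](C)=O.CO[CH:4]=[CH2:8]>>CO[C@@H:4]1[CH2:7][N:1](C)[C@H:5]([C:6](C)=O)[CH2:8]1`

`C/[N+:1]([CH2-:7])=[CH:5]/C.CO[CH:4]=[CH2:8]>>CO[C@@H:4]1[CH2:7][N:1](C)[C@H:5](C)[CH2:8]1`

Taken from left to right as drawn, the one reaction is a 1,3-dipolar cycloaddition of an azomethine ylide to an alkene and so is the other.

The one change: the group on C5 is an acetyl group in the acetyl member, joined through its carbonyl carbon C6, and a methyl group in the methyl member. In both members the left-hand side has two separate molecules. One is the ylide, with a formal minus charge on the methylene end C7, a formal plus charge on N1, and a double bond from N1 to C5, the carbon that bears the varied group. The other is the alkene, a double bond between C4 and C8 with a methoxy group on C4. The right-hand side has one molecule, a five-membered ring of N1, C5, C8, C4 and C7, with both formal charges gone. Two bonds are new on that side, C5-C8 and C7-C4. C8-C4 drops to a single bond, and N1 now has three single bonds. The varied group stands on C5 on each side, so it sits directly on an atom whose bonds change: on the left on the ylide carbon, on the right on a ring carbon between N1 and C8.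

A difference of 1.0 kcal/mol or less is too close to call; above that, the lower reaction energy is the more negative or less positive one; right-hand side less left-hand side, taken between the separate, relaxed molecules of the two sides: that is either member's reaction energy; the same structures, those optimised in the gas phase, are used in both media; neither the kind of energy nor the level changes: each number is an electronic reaction energy at B3LYP-D3(BJ)/def2-SVP.

The acetyl member's reaction energy in the gas phase amounts to -48.5 kcal/mol, the methyl member's to -62.3 kcal/mol; the methyl member's reaction energy is the lower of the two, by 13.8 kcal/mol.

For the reaction energy in a conductor-like polarizable continuum model of toluene the calculation returns -45.8 kcal/mol for the acetyl member and -61.1 kcal/mol for the methyl member, so that the methyl member lies 15.3 kcal/mol lower.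

The difference, the methyl member's reaction energy less the acetyl member's, is itself a reaction energy: that of a formal exchange, the methyl member's reaction run forwards and the acetyl member's run backwards.

On going from the gas phase to the conductor-like model of toluene the reaction energy of the acetyl member shifts by +2.7 kcal/mol, the one of the methyl member by +1.2 kcal/mol: the difference goes from -13.8 kcal/mol to -15.3 kcal/mol, a change of 1.5 kcal/mol.

From 354 reactions of this class 381 pairs were formed and counted: signs aside, the median is 2.3 kcal/mol for a reaction energy's shift and 0.3 kcal/mol for a difference's change, and 0.5 kcal/mol bounds the change in eight pairs out of ten; for the 298 pairs that can be ranked in the gas phase, the ranking in the conductor-like model of toluene is the same in 288, reversed in none and too close to call in 10; this pair was itself counted.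

Given a further pair from this class, carry the difference in the gas phase over unchanged; eight times out of ten the difference in the conductor-like model of toluene lies within 0.5 kcal/mol of that; of the 298 ranked pairs the ranking survives in 288; single reaction energies are shifted at least twice as much, 2.3 kcal/mol against 0.3 kcal/mol in the median; what is measured is the change of medium, not the error of the continuum model.

The rule, applied to this pair, misses by 1.5 kcal/mol, outside the 0.5 kcal/mol allowed; and the methyl member keeps the lower reaction energy from the gas phase to the conductor-like model of toluene.

How often such an estimate holds was counted on some computed cases of the class; for further cases it may hold less often.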